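`C/[N+:7]([O-:6])=[CH:3]/c1ccccc1Cl.C[C:5]#[CH:2]`

Which bonds have to be made and which broken among C3, C5, O6 and C2 in `C/[N+:7]([O-:6])=[CH:3]/c1ccccc1Cl.C[C:5]#[CH:2]>>C[N:7]1[O:6][CH:2]=[C:5](C)[C@H:3]1c1ccccc1Cl`?

The step drawn here, read from left to right, is a 1,3-dipolar cycloaddition of a nitrone to an alkyne.

What are the two molecules on the left? In the nitrone, N7 carries a methyl group and a formal positive charge, O6 carries a formal negative charge, and N7 is double-bonded to C3. C3 bears one hydrogen and a phenyl ring with chlorine on the ring carbon next to the point of attachment. The alkyne is propyne: C2 is its terminal carbon, with one hydrogen, and C5 bears a methyl group.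

What stands on the right? There is one neutral molecule, built on a five-membered ring that runs N7, O6, C2, C5, C3 and back to N7.

Which bonds change? C3-C5 forms and O6-C2 forms. C3-N7 drops to a single bond. C5-C2, a triple bond on the left, is a double bond on the right.

What does each reacting carbon carry on the right? C2 carries O6 and a hydrogen, and C5 carries C3 and a methyl group. C3 is a stereocentre, with N7, C5, a hydrogen and the chlorophenyl ring on it, in the configuration drawn.

The energies are electronic, in the gas phase; reaction energies are differences between the separate, relaxed molecules of the two sides; both levels are run on one set of geometries, from B3LYP-D3(BJ)/def2-SVP.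

This step's reaction energy is -35.5 kcal/mol at B3LYP/def2-SVP and -43.4 kcal/mol at B3LYP-D3(BJ)/def2-SVP; that is a shift of -7.9 kcal/mol.

For this class (416 counted steps), the shift has its median at -6.9 kcal/mol; -8.7 kcal/mol to -5.4 kcal/mol holds eight of ten; among those counted, this step lies inside that span.

On a further step of the class, the class's rule gives its reaction energy at B3LYP-D3(BJ)/def2-SVP as the one at B3LYP/def2-SVP less 6.9 kcal/mol, allowing 1.8 kcal/mol (how far the span above reaches from its median); what the margin covers is the shift's spread among the counted steps, not the error of either level.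

Worked on this step, -35.5 kcal/mol less 6.9 kcal/mol makes -42.4 kcal/mol, where B3LYP-D3(BJ)/def2-SVP gives -43.4 kcal/mol, 1.0 kcal/mol away, inside the margin.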